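`C/[C:4](C[C@H:5](C)[CH:6]=O)=[N:9]\O`

Student: Which bonds among C4, C5, C6 and N9 have to be made and broken in `C/[C:4](C[C@H:5](C)[CH:6]=O)=[N:9]\O>>C[C@@:4]1([N:9](O)[CH:6]=O)C[C@@H:5]1C`?

Tutor: A class here gathers steps in which the same bonds change; in this step a carbon-carbon bond forms, a carbon-nitrogen bond forms, a carbon-carbon bond breaks and a carbon-nitrogen double bond becomes a single bond; its fellow members are steps that start from one molecule, from a public data set, recomputed here. The sorting looks at the changing bonds and at which of them share an atom, at nothing beyond in the molecule; the members hold up to 10 non-hydrogen atoms. Two new bonds have to be made, C5-C4 and C6-N9; C5-C6 breaks, and C4-N9 drops to a single bond. The reactant is one open chain with an oxime at one end and an aldehyde at the other. C4 is the oxime carbon: it bears a methyl group and a methylene group, and its double bond runs to N9, which carries the hydroxyl group. That methylene group links C4 to C5, a stereocentre with a hydrogen and a methyl group. C5 also holds C6, the aldehyde carbon, which bears a hydrogen and the doubly bonded oxygen. The saddle point of the calculation has C4, C5, C6 and N9 in a ring of four atoms. In the product, a cyclopropane, the new C5-C4 bond closes a three-membered ring with the methylene carbon. C4 now bears the methyl group and N9 and is a stereocentre, and N9 bears the hydroxyl group and C6 as a formyl group. Both barriers are electronic energies in the gas phase, counted from the minimum at the reactant end of the path, on geometries from B3LYP-D3(BJ)/def2-SVP. At B3LYP/def2-SVP this step's barrier is 75.1 kcal/mol, at B3LYP-D3(BJ)/def2-SVP 74.1 kcal/mol: a move by -1.0 kcal/mol. Among the 101 steps of its class computed alike the median move is -0.6 kcal/mol; between -1.7 kcal/mol and 0.0 kcal/mol lie eight of ten: this step lies inside that span. The class moves by -0.6 kcal/mol in the median, by less than its allowance; on a single step the median may help or not; for a next step computed alike expect the barrier at B3LYP-D3(BJ)/def2-SVP within 1.1 kcal/mol of its barrier at B3LYP/def2-SVP plus the class's median: eight of ten or more of the counted steps lay inside. Taken as it is, this step's barrier at B3LYP/def2-SVP misses the one at B3LYP-D3(BJ)/def2-SVP by 1.0 kcal/mol; the class's median added gives a sum of 74.5 kcal/mol, 0.4 kcal/mol away: within the allowance. This step is one of the 101 steps counted.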